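Look at the step as drawn, `CC(C)/[CH:8]=[S+:7]/[O-:4].FC[C:1]#[CH:3]>>CC(C)[C@@H:8]1[S:7][O:4][C:1](CF)=[CH:3]1`, and you can name the bonds at once: C8-C3 and O4-C1 have to be made. Does anything have to break outright? In the drawing, nothing does: C8-S7 drops to a single bond, the triple bond between C3 and C1 becomes a double bond, and S7-O4 is drawn single on both sides. The step drawn here, read from left to right, is a 1,3-dipolar cycloaddition of a sulfine (a thiocarbonyl oxide) to an alkyne. This sulfine has two forms, and this step starts from the one with the larger group on carbon across from the oxygen; its barrier and reaction energy count from that form alone. To keep the two molecules apart from here on, partner A is `CC(C)/[CH:8]=[S+:7]/[O-:4]`, which bears O4, S7 and C8, and partner B is `[CH:3]#[C:1]CF`, which bears C1 and C3.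

Now read the groups. C8 carries a hydrogen and an isopropyl group, and S7 links C8 to O4. On the alkyne, C3 carries a hydrogen and C1 carries a fluoromethyl group. Closing both new bonds gives a ring of five atoms: C8, S7, O4, C1 and C3. Two questions are open for you. Do the new bonds form in step, or does one get ahead? And what does it cost to reach the top of the path?

Go to the saddle point, where the reacting atoms form a ring of five atoms. The optimised structure has 2.12 Å for C8-C3 and 2.28 Å for O4-C1 at the transition state. Where do those lengths end up? In the product you find C8-C3 at 1.51 Å at the product end of the path and O4-C1 at 1.36 Å.

Bond orders are Wiberg bond orders in the IAO basis and charges are IAO charges, at B3LYP-D3(BJ)/def2-SVP. Which bond has come further? At the transition state, C8-C3 is further along than O4-C1, because the bond order of O4-C1 at the transition state, 0.24, is smaller than that of C8-C3, 0.39. Read along the path, along the path C8-C3 changes before O4-C1. How far has the pair come? The two forming bonds have made 30% of their change in bond order on average at the transition state, and this is an early transition state. The path runs in one stage.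

What about the bonds inside partner A and partner B? The saddle point has a C8-S7 bond order of 1.32 at the transition state, a C3-C1 bond order of 2.48 and an S7-O4 bond order of 1.16. And the motion across the saddle point? The structure has a single imaginary frequency of 401i cm-1, and of the stretching of the two forming bonds in the imaginary mode, C8-C3 makes up 66%.

Now for the energies. The setting, unless another is named: free energy (low modes after Grimme, 1 atm), ωB97M-V/def2-TZVP//B3LYP-D3(BJ)/def2-SVP, the gas phase, with a barrier measured from the separated molecules. How high is the climb? The calculation gives a barrier of 32.1 kcal/mol above the separated molecules, in free energy (low modes after Grimme, 1 atm) at ωB97M-V/def2-TZVP//B3LYP-D3(BJ)/def2-SVP in the gas phase. What does it cost, in electronic energy, to bend each partner into shape, and what comes back from their contact? The 12.9 kcal/mol of electronic energy to distort partner A, the 8.3 kcal/mol of electronic energy to distort partner B and the electronic interaction energy of -13.8 kcal/mol between them add up to the barrier of 7.4 kcal/mol in electronic energy above the separated molecules at B3LYP-D3(BJ)/def2-SVP in the gas phase. Where does the step end? The closed ring lies at a -37.6 kcal/mol reaction energy between the separate, relaxed molecules of the two sides, in free energy (low modes after Grimme, 1 atm) at ωB97M-V/def2-TZVP//B3LYP-D3(BJ)/def2-SVP in the gas phase.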